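The forecaster looked at the two structures and thought at once of a group on the move. The reaction as drawn is `C/[C:8]([C:9](=[O:4])[NH:7]C)=[C:5](/C)N>>C[C:8](=[C:9]=[O:4])[C:5](C)(N)[NH:7]C`.

Read the way a synthetic chemist reads a drawing, the left side is an amide joined to an enamine. C5 carries a methyl group and an amino group and is double-bonded to C8. C8 carries a second methyl group and the amide carbon C9. C9 bears O4 and the nitrogen N7, and N7 carries the third methyl group. The right side is a ketene made of C8, C9 and O4. C5 is now a saturated carbon with two nitrogens on it, the amino group it always had and N7. Four changes can be read straight off the drawing: N7-C5 forms, N7-C9 breaks, C8-C5 drops to a single bond, and C9-C8 rises to a double bond. The methyl groups stay on the atoms that carried them.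

The forecaster pictured N7 travelling from C9 to C5 through a four-membered ring of N7, C9, C8 and C5. The forecaster expected this trip to be costly. The forecaster reasoned that the amide bond would resist breaking because of the nitrogen lone pair feeding into the carbonyl. The forecaster thought a reactive ketene a poor trade for that bond. The conjugation between the enamine and the amide should be lost as well. The four-membered arrangement should also give poor orbital overlap for the shift. The forecaster concluded that the whole step should run uphill. The forecaster inferred a late transition state that should look like the product. The new nitrogen-carbon bond should be well formed there and the old one largely broken. The forecaster reasoned its way to one figure for the barrier and one distance each for the two bonds at nitrogen.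

Now to the calculation, and to the energies. Energies are given in electronic energy at M06-2X/def2-TZVP//B3LYP-D3(BJ)/def2-SVP in the gas phase, unless something else is named, and a barrier is counted from the minimum at the reactant end of the path. Across the whole step the calculation finds a 27.6 kcal/mol reaction energy in electronic energy between the minima at the two ends of the path at M06-2X/def2-TZVP//B3LYP-D3(BJ)/def2-SVP in the gas phase.

How high does the climb go? On the geometries optimised at B3LYP-D3(BJ)/def2-SVP, the saddle point's and those of the minima on both sides, the barrier in electronic energy above the minimum at the reactant end of the path in the gas phase comes to 43.4 kcal/mol at B3LYP-D3(BJ)/def2-SVP, 43.6 kcal/mol at ωB97M-V/def2-TZVP and 45.4 kcal/mol at M06-2X/def2-TZVP. The blind forecast of 45.0 kcal/mol for the barrier in electronic energy above the minimum at the reactant end of the path at M06-2X/def2-TZVP//B3LYP-D3(BJ)/def2-SVP in the gas phase lies 0.4 kcal/mol under the calculated value and counts as a hit.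

What does the route between the two ends look like? The path runs in one stage, with a single imaginary frequency of 221i cm-1.

Next come the distances, beginning with the new bond. The computed structures have N7-C5 measuring 1.48 Å at the product end of the path and N7-C5 measuring 1.96 Å at the transition state. The forecast of 1.85 Å for N7-C5 is 0.11 Å shorter than the calculated value and counts as a hit.

The old amide bond gets the same treatment. The calculation shows N7-C9 measuring 1.38 Å at the reactant end of the path and N7-C9 measuring 1.55 Å at the transition state. The forecast of 1.90 Å for N7-C9 is 0.35 Å longer than the calculated value. N7-C9 at the transition state, 1.55 Å, is shorter than N7-C5, 1.96 Å.

Which of the two bonds does the moving in the imaginary mode? Of the stretching of the two forming and breaking bonds in the imaginary mode, N7-C5 makes up 96%, and of the stretching of the two forming and breaking bonds in the imaginary mode, N7-C9 makes up 4%.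

Bond orders and charges need a definition. The charges are IAO charges and the bond orders are of Wiberg's kind, in the IAO basis, at B3LYP-D3(BJ)/def2-SVP. For the two bonds at the migrating nitrogen, the optimised geometry has an N7-C5 bond order of 0.45 at the transition state and an N7-C9 bond order of 0.80. Along the carbon frame and out to oxygen it has a C8-C5 bond order of 1.05, a C9-C8 bond order of 1.41 and a C9-O4 bond order of 1.62.

What do the atoms themselves carry on the way up? The receiving carbon has 0.13 e on C5 at the reactant end of the path and 0.27 e on C5 at the transition state. The carbon that gives up the nitrogen has 0.40 e on C9 at the reactant end of the path and 0.34 e on C9 at the transition state. The third pair is -0.33 e on N7 at the reactant end of the path and -0.30 e on N7 at the transition state.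

How far have the two main bonds come? N7-C5 stands at 47% of its change in bond order, and N7-C9 stands at 33% of its change in bond order. The two forming and breaking bonds have made 40% of their change in bond order on average, with a synchronicity of 0.82 at the transition state. The blind forecast that the transition state would be late does not hold: the transition state is early.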